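Look at the drawing with me: `C(=N/c1c([c:2]c(N(C[CH:7]=[CH2:6])C(c2ccccc2F)=O)cc1)OC)(/S)N[C@@H](C)c1ccc(cc1)F>>C1N(C(c2ccccc2F)=O)c2ccc(/N=C(/N[C@H](c3ccc(F)cc3)C)S)c(OC)[c:2]2[CH2:6][CH:7]1`. What sits around the reacting atoms? C2 is the radical carbon of the central aromatic ring. On one side of it stands the ring carbon bearing the methoxy group, and on the other the ring carbon bearing the amide nitrogen. That nitrogen carries a fluorobenzoyl group and the allyl group, whose double bond joins C7 to the terminal carbon C6.

Which bonds change? You can read that off too: C6-C2 forms, and C6-C7 turns into a single bond. Where is the radical carbon in the product? It is C7, drawn inside the new ring. In kind, the step is a closure of a six-membered ring by an aryl radical onto an allyl group.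

So you have some questions to put. How far apart are C6 and C2 at the saddle? How much has the double bond stretched there? How high is the barrier, and where does the step finish?

Take the geometry now. The optimised transition state has a C6-C2 separation of 2.29 Å at the saddle point, alongside a C6-C7 distance of 1.35 Å at the saddle. Set that beside the two neighbouring structures. The reactant has C6-C7 of length 1.32 Å at the path's reactant end. The product has C6-C7 measuring 1.49 Å at the product end, with C6-C2 measuring 1.51 Å in the path's last minimum.

Now for the energies. Here, the measure is gas-phase electronic energy, from the minimum at the start of the path. Behind both geometries and energies stands a neural network potential, OrbMol v2. How high is the climb? The computation shows a 5.4 kcal/mol barrier. And the finish? For this step you have a reaction energy that comes to -38.7 kcal/mol between the two end minima. The barrier belongs to a single starting conformer. The potential was fitted to ωB97M-V with def2-TZVPD.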